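`N[C@H:3]([N:1]=[C:7]=O)[C:2](=O)O`

The ring at the saddle point has four atoms, C3, N1, C7 and C2, and every bond that changes is a side of it: `N[C@H:3]([N:1]=[C:7]=O)[C:2](=O)O>>N/[CH:3]=[N:1]/[C:7](=O)[C:2](=O)O`. Sorted by what happens to the bonds, this step stands with steps that start from one molecule, from two public data sets, recomputed at one level, in which likewise a carbon-carbon bond forms, a carbon-carbon bond breaks, a carbon-nitrogen single bond becomes a double bond and a carbon-nitrogen double bond becomes a single bond. The class takes in which changing bonds share an atom and leaves out all else in a structure; in size the members go up to 10 non-hydrogen atoms.

The reactant is an open chain built around one carbon. C3 is a stereocentre and carries four different things: an amino group, a hydrogen, N1 of an isocyanate group, and C2, the carbon of a carboxylic acid group. N1 has a single bond to C3 and a double bond to C7, and C7 stands between N1 and a doubly bonded oxygen. C2 has its carbonyl oxygen and its hydroxyl group. C7 and C2 are three bonds apart in the reactant, through N1 and C3.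

In this step C3-C2 breaks and C2-C7 forms, so the carboxylic acid carbon is attached to C7 in the product. N1-C7 drops to a single bond and C3-N1 rises to a double bond. What is new in the product is the C2-C7 bond, which puts two carbonyl carbons side by side, and the C3-N1 double bond. C3 now bears the amino group, a hydrogen and the double bond to N1, and is no stereocentre now; C7 bears its oxygen, N1 and C2. As drawn, the amino group and C7 stand trans across the C3-N1 double bond.

The two barriers are taken from the minimum at the reactant end of the path; one level serves throughout, B3LYP-D3(BJ)/def2-SVP, for geometries and harmonic frequencies too; free energies are for an ideal gas at 1 atm, 298.15 K; in this class one molecule passes through the saddle point. Zero-point energy, thermal enthalpy and entropy all change on the way up; the first two changes, and minus the temperature times the third, make the electronic barrier a free energy of activation. In free energy the barrier of this step reads 57.7 kcal/mol, in electronic energy 59.2 kcal/mol: they differ by the correction, -1.5 kcal/mol. Counted over 139 of the class's steps, the correction has a median of -2.2 kcal/mol; the middle four fifths reach from -4.0 kcal/mol to -0.6 kcal/mol; the step told here lies inside that range. With 2.2 kcal/mol taken off, the electronic barrier met the barrier in free energy within 1.8 kcal/mol in at least four of five counted steps; the same serves for a further step of the class. The rule's answer for this step is 57.0 kcal/mol, the calculated barrier 57.7 kcal/mol; they part by 0.7 kcal/mol: inside the margin.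

How often such an estimate holds was counted on some computed cases of the class; for further cases it may hold less often.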